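Question: what barrier does the step `CO[C@:7]1(c2ccoc2)[CH:9]=[CH:8][C:2]1=O>>CO/[C:7](c1ccoc1)=[CH:9]\[CH:8]=[C:2]=O` carry at each level of theory applied to one set of its structures, and how far does that number shift between levels?

Answer: the drawing shows one bond to break, C2-C7, and none to make between atoms that were apart. C2 carries the carbonyl oxygen, and C7 carries the methoxy group and the furan ring. The reactant's ring holds four carbons: C2, C8, C9 and C7. Along the chain that remains, the drawn orders change as well: C2-C8 rises to a double bond, C9-C7 rises to a double bond, and C8-C9 drops to a single bond. In the product C2 holds one double bond to C8 and another to its oxygen, while C7 holds the methoxy group, the furan ring and a double bond to C9.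

The step drawn here, read from left to right, is an electrocyclic ring opening of a cyclobutenone to a vinylketene.

The saddle point of this step and the minima on both sides were optimised at B3LYP-D3(BJ)/def2-SVP, and each other level is a single point on those structures. How far does each level stand from the geometry's own? How high is the barrier at each? What becomes of the reaction energy? Here the level is B3LYP-D3(BJ)/def2-SVP in the gas phase, energies are told in electronic energy and a barrier is measured from the reactant at its lowest located minimum, save where something else is named.

Take the dispersion term on its own: at B3LYP-D3(BJ)/def2-SVP, in electronic energy, the D3(BJ) dispersion term moves the barrier, counted from the reactant at its lowest located minimum, by 0.1 kcal/mol: the two values count as about the same. The next single point changes functional and basis set at once: from B3LYP-D3(BJ)/def2-SVP to M06-2X/6-31G(d)//B3LYP-D3(BJ)/def2-SVP the barrier, counted from the reactant at its lowest located minimum, rises by 5.6 kcal/mol; both barriers are in electronic energy in the gas phase. Another functional and another basis set come next: from B3LYP-D3(BJ)/def2-SVP to PBE0-D3(BJ)/def2-TZVP//B3LYP-D3(BJ)/def2-SVP the barrier, counted from the reactant at its lowest located minimum, rises by 2.4 kcal/mol; both barriers are in electronic energy in the gas phase. The remaining two levels share a functional and differ in basis set. For the first of them, from B3LYP-D3(BJ)/def2-SVP to ωB97X-D/6-311+G(d,p)//B3LYP-D3(BJ)/def2-SVP the barrier, counted from the reactant at its lowest located minimum, rises by 6.9 kcal/mol; both barriers are in electronic energy in the gas phase. For the second, from B3LYP-D3(BJ)/def2-SVP to ωB97X-D/def2-TZVP//B3LYP-D3(BJ)/def2-SVP the barrier, counted from the reactant at its lowest located minimum, rises by 6.2 kcal/mol; both barriers are in electronic energy in the gas phase.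

Now the barriers themselves, in the same order of levels. The calculation assigns the step a barrier that comes to 27.0 kcal/mol above the reactant at its lowest located minimum, in electronic energy at B3LYP-D3(BJ)/def2-SVP in the gas phase. With the dispersion term left out, the step shows a barrier that comes to 26.9 kcal/mol above the reactant at its lowest located minimum, in electronic energy at B3LYP/def2-SVP//B3LYP-D3(BJ)/def2-SVP in the gas phase. The next single point brings a barrier that comes to 32.6 kcal/mol above the reactant at its lowest located minimum, in electronic energy at M06-2X/6-31G(d)//B3LYP-D3(BJ)/def2-SVP in the gas phase. Then comes a barrier that comes to 29.4 kcal/mol above the reactant at its lowest located minimum, in electronic energy at PBE0-D3(BJ)/def2-TZVP//B3LYP-D3(BJ)/def2-SVP in the gas phase. The pair with one functional opens with a barrier that comes to 33.9 kcal/mol above the reactant at its lowest located minimum, in electronic energy at ωB97X-D/6-311+G(d,p)//B3LYP-D3(BJ)/def2-SVP in the gas phase. Its second member gives a barrier that comes to 33.2 kcal/mol above the reactant at its lowest located minimum, in electronic energy at ωB97X-D/def2-TZVP//B3LYP-D3(BJ)/def2-SVP in the gas phase.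

The reaction energies remain, again level by level. The step from the reactant to the product carries a -13.8 kcal/mol reaction energy between the reactant and the product, each at its lowest located minimum, in electronic energy at B3LYP-D3(BJ)/def2-SVP in the gas phase. With the dispersion term left out, the step has a -14.2 kcal/mol reaction energy between the reactant and the product, each at its lowest located minimum, in electronic energy at B3LYP/def2-SVP//B3LYP-D3(BJ)/def2-SVP in the gas phase. The next single point brings a -9.3 kcal/mol reaction energy between the reactant and the product, each at its lowest located minimum, in electronic energy at M06-2X/6-31G(d)//B3LYP-D3(BJ)/def2-SVP in the gas phase. Then comes a -9.3 kcal/mol reaction energy between the reactant and the product, each at its lowest located minimum, in electronic energy at PBE0-D3(BJ)/def2-TZVP//B3LYP-D3(BJ)/def2-SVP in the gas phase. The pair with one functional opens with a -7.1 kcal/mol reaction energy between the reactant and the product, each at its lowest located minimum, in electronic energy at ωB97X-D/6-311+G(d,p)//B3LYP-D3(BJ)/def2-SVP in the gas phase. Its second member gives a -8.6 kcal/mol reaction energy between the reactant and the product, each at its lowest located minimum, in electronic energy at ωB97X-D/def2-TZVP//B3LYP-D3(BJ)/def2-SVP in the gas phase.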